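`CC[C:9]1=[C:2](F)[C:6](=[O:1])[C:10](=[O:7])[O:3]1>>CC[C:9]([C:2](F)=[C:6]=[O:1])=[O:3].[C-:10]#[O+:7]`

`COC(=O)c1ccc([C:9]2=[C:2](F)[C:6](=[O:1])[C:10](=[O:7])[O:3]2)cc1>>COC(=O)c1ccc([C:9]([C:2](F)=[C:6]=[O:1])=[O:3])cc1.[C-:10]#[O+:7]`

The two reactions drawn here belong to one class: read from left to right, each is a loss of carbon monoxide from a furan-2,3-dione to an alpha-oxoketene.

The ring and everything that happens to it stay the same in the ethyl member and the 4-(methoxycarbonyl)phenyl member. Each starting molecule is a five-membered ring of four carbons and one oxygen. O3 is bonded to C9 and C10, C9 is double-bonded to C2, C2 carries a fluorine and is bonded to C6, and C6 is bonded to C10, which closes the ring. C6 is a carbonyl carbon with O1, and C10 is a carbonyl carbon with O7, on neighbouring ring atoms.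

Two bonds break, O3-C10 and C10-C6, and none forms. O3-C9 rises to a double bond, C2-C9 drops to a single bond, C6-C2 rises to a double bond, and C10-O7 rises to a triple bond. In each member, the products are carbon monoxide, made up of C10 and O7, and an open-chain alpha-oxoketene. In that chain, C9 is a ketone carbon with O3 and is bonded to C2, which keeps its fluorine, and C2, C6 and O1 make up the ketene unit.

The one group that is changed sits on C9. The ethyl member has an ethyl group there. The 4-(methoxycarbonyl)phenyl member has a benzene ring there, with a methoxycarbonyl group at the ring position opposite its bond to C9. C9 is one of the reacting atoms, and the group is bonded directly to it.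

The geometries come from the gas phase for both media; electronic energy and the level B3LYP-D3(BJ)/def2-SVP hold for every barrier here; the two barriers have one kind of zero: the reactant at its lowest located minimum; no lower barrier is named where the two lie within 1.0 kcal/mol.

In the gas phase the barrier is 31.8 kcal/mol for the ethyl member and 35.9 kcal/mol for the 4-(methoxycarbonyl)phenyl member: the two lie 4.1 kcal/mol apart, and the ethyl member has the lower barrier.

For the ethyl member the barrier in a conductor-like polarizable continuum model of toluene is 33.7 kcal/mol, for the 4-(methoxycarbonyl)phenyl member it is 37.5 kcal/mol, a gap of 3.8 kcal/mol with the ethyl member as the lower.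

Set against the gas phase, the conductor-like model of toluene moves the ethyl member's barrier by +1.9 kcal/mol and the 4-(methoxycarbonyl)phenyl member's by +1.6 kcal/mol; taken as the 4-(methoxycarbonyl)phenyl member's barrier less the ethyl member's, the gap is +4.1 kcal/mol in the gas phase and +3.8 kcal/mol in the conductor-like model of toluene, a move of 0.3 kcal/mol.

Across 345 counted pairs of 238 reactions in this class, a single barrier moves by a median of 1.6 kcal/mol, the gap of a pair by a median of 0.2 kcal/mol, signs left aside; eight of ten gaps keep within 0.5 kcal/mol; where the gap is called in the gas phase, in 196 pairs, the order holds in the conductor-like model of toluene in 185, turns in none and is too close to call in 11; the count holds this pair too.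

For a further pair of this class, carry the gap over from the gas phase to the conductor-like model of toluene unchanged and allow 0.5 kcal/mol, which covers eight cases of ten; a single barrier is another matter: its median move, 1.6 kcal/mol, is at least twice the gap's, 0.2 kcal/mol; these numbers are on the change of medium alone, not on how true the continuum model is.

This pair's own move of the gap, 0.3 kcal/mol, lies within the 0.5 kcal/mol of eight in ten; the ethyl member has the lower barrier in the gas phase and in the conductor-like model of toluene alike: the order holds.

How often such an estimate holds was counted on some computed cases of the class; for further cases it may hold less often.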